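The bonds that form and break are read from this step: `C[C:4](c1ccc(OCc2cccc(Cl)c2)cc1F)=[O:2].[RuH:5]<-1<-2<-3<-4<-56(<-[cH]7[cH]5[cH]4[cH]1[cH]2[cH]37)<-[NH2:1]CC[N]6S(=O)(=O)C>>C[C@H:4](c1ccc(OCc2cccc(Cl)c2)cc1F)[OH:2].[Ru:5]<-1<-2<-3<-4<-56(<-[cH]7[cH]1[cH]5[cH]4[cH]3[cH]27)[N](S(C)(=O)=O)CC[NH:1]6`. By the drawing, C4-H5 and O2-H1 form while Ru5-H5 and N1-H1 break. In kind, the step is a transfer of two hydrogens, one from ruthenium and one from nitrogen, to a carbonyl group. H5 sits on Ru5 as a hydride, H1 sits on N1, and N1 is bonded to Ru5. The ketone carbon C4 carries a methyl group and an aryl ring with an ortho fluorine and a para meta-chlorobenzyl ether. The ligands of Ru5 at the start include benzene and a mesylated ethylenediamine. The origin of geometries and energies is the neural network potential OrbMol v2. The two molecules make up a single complex at the start and at the end.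

The forecaster saw the drawing, the kind of step, the method and a note on the starting form, but no number. The forecaster took the step for an outer-sphere, concerted but asynchronous transfer, with the hydride moving ahead of the proton. It reasoned that the start was probably a hydrogen-bonded encounter complex with H1 already touching O2, which left the cost of bringing the partners together outside the barrier. It judged the hydride moderately reactive, as the mesyl group made the metal less electron-rich but also made N1-H1 more acidic and stabilised the developing amido complex. It reasoned that the para ether oxygen and the ortho fluorine largely offset each other at the carbonyl, and it expected an attractive contact between the aryl ring and the benzene ligand to help the saddle point, which together suggested a low barrier. It placed the saddle point fairly early to central, with H5 well on its way to C4 but still clearly attached to Ru5. It judged the overall change nearly balanced, and expected a strong hydrogen bond from the alcohol to the basic nitrogen to tip the end slightly downhill.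

In the arrangement computed, the aromatic ring on C4 faces the ring ligand of Ru5. The hydride still bridges metal and carbon at the transition state, nearer to carbon, while the proton is on the move. C4-H5 measures 1.24 Å at the transition state, and at the saddle point Ru5-H5 reads 1.96 Å. O2-H1 is 1.37 Å in the transition state, and at the transition state N1-H1 stands at 1.14 Å. Ru5-N1 is 2.10 Å in the transition structure, and O2-C4 is 1.32 Å at the saddle. The angle Ru5-H5-C4 measures 147° at the saddle, and at the saddle point the angle N1-H1-O2 comes to 167°. Bond lengths at the start and the end are left out, as too few were checked. The guess for C4-H5 at the saddle, 1.55 Å, was 0.31 Å too long, and the guess for Ru5-H5 in the transition structure, 1.72 Å, lay 0.24 Å too short.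

OrbMol v2 aims to copy ωB97M-V/def2-TZVPD; a small network taught at this level on like steps corrected its electronic energies. Electronic energies contain no zero-point energy, and a hydrogen moves in this step. Barriers are counted from the first minimum, in gas-phase electronic energy. The profile gives a barrier that comes to 17.2 kcal/mol and 14.1 kcal/mol for the reverse step. The barrier counts from one conformer and arrangement of the partners, and a lower one is not ruled out. The end lies 3.1 kcal/mol above the start. For the barrier the forecast stood at 7.0 kcal/mol, 10.2 kcal/mol too low, and the guess of -1.5 kcal/mol for end minus start lay 4.6 kcal/mol too low. A stop on the way, at an ion pair in which only the hydride has moved, is not ruled out by this method, and it would mean a second saddle point. The other steps of the cycle were left out.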